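`O[CH:9]=[O:5].N=[C:2]=[O:4]`

The bonds change in a ring of four atoms: C9 and O5 from the acid, C2 and O4 from the second molecule. In the hydrogen member the reaction is `O[CH:9]=[O:5].N=[C:2]=[O:4]>>N=[C:2]1[O:4][CH:9](O)[O:5]1`, and in the methyl member it is `C[C:9](O)=[O:5].N=[C:2]=[O:4]>>C[C:9]1(O)[O:4][C:2](=N)[O:5]1`. Read from the drawn structures, C9-O4 forms and O5-C2 forms. C9-O5 drops to a single bond, and C2-O4 drops to a single bond. The product holds a four-membered ring with an imino group on C2 and a hydroxyl group on C9.

The one change between the two reactions is the group on C9, hydrogen in `O=CO` and methyl in `CC(=O)O`, while `N=C=O` stays as it is. The varied group thus sits directly on an atom that takes on a new bond. How high is the climb into such a ring, and what does the methyl group do to it? Which atoms of the ring carry a different charge at the saddle point, how evenly do the four bonds change, and where does the step end?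

For the energies, barriers are counted from the complex of the two partners; unless something else is named they are given in electronic energy, in the gas phase, at ωB97M-V/def2-TZVP//B3LYP-D3(BJ)/def2-SVP. The calculation gives that going from the hydrogen member to the methyl member lowers the barrier in electronic energy above the complex of the two partners at ωB97M-V/def2-TZVP//B3LYP-D3(BJ)/def2-SVP in the gas phase by 1.6 kcal/mol, from 49.9 kcal/mol to 48.3 kcal/mol.

The transition states come next, and bond orders are Wiberg bond orders in the IAO basis and charges are IAO charges, at B3LYP-D3(BJ)/def2-SVP. The varied group stands on C9. The charge on this atom is the opening question, and the calculation gives that the charge on C9 at the transition state of the methyl member, 0.61 e, is more positive than that at the transition state of the hydrogen member, 0.48 e. The new partner of C9 in the ring is O4, and there the charge on O4 at the transition state of the methyl member, -0.49 e, is more negative than that at the transition state of the hydrogen member, -0.46 e. What of the other two ring atoms, and of the progress of the two new bonds? According to the calculation, the two members are about the same in the mean share of their change in bond order that the two forming bonds have made, the charge on O5 and the charge on C2, all at the transition state. How evenly do the four bonds of the ring change? By the calculated measure, the synchronicity at the transition state of the hydrogen member, 0.89, is larger than that at the transition state of the methyl member, 0.78. As for the place of the saddle point on the path, the transition state is central in both members.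

Where does the step end? For the four-membered ring products `N=C1OC(O)O1` and `CC1(O)OC(=N)O1`, the calculation gives that the reaction energy in electronic energy between the minima at the two ends of the path at ωB97M-V/def2-TZVP//B3LYP-D3(BJ)/def2-SVP in the gas phase for the hydrogen member, 25.2 kcal/mol, and that for the methyl member, 24.7 kcal/mol, are about the same.

The barriers can also be taken at the level of the geometries themselves. There the calculation gives a 52.5 kcal/mol barrier in electronic energy above the complex of the two partners at B3LYP-D3(BJ)/def2-SVP in the gas phase for the hydrogen member. Its counterpart is a 50.7 kcal/mol barrier in electronic energy above the complex of the two partners at B3LYP-D3(BJ)/def2-SVP in the gas phase for the methyl member.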